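Start with the drawing, and you see a hydroxymethyl arm on a saturated ring, with a ring methylene right next to the carbon that carries the arm: `C1OC[C@@H:2]([CH2:9][OH:1])[CH2:4]1>>C1OC[CH:2]=[CH:4]1.[H][H].[O:1]=[CH2:9]`. The bonds that change in this step: a hydrogen-hydrogen bond forms, a carbon-carbon bond breaks, a carbon-hydrogen bond breaks, a hydrogen-oxygen bond breaks, a carbon-carbon single bond becomes a double bond and a carbon-oxygen single bond becomes a double bond; the members of its class, steps that start from one molecule, drawn from two public data sets and recomputed here, share this pattern. Membership goes by the changing bonds and by which of them share an atom, not by what else the molecule bears; the largest member has 8 non-hydrogen atoms.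

What is the starting molecule? It is a tetrahydrofuran, a five-membered ring of four carbons and one oxygen. The reacting ring atoms are C2 and C4, which are neighbours, and each has on its other side a ring methylene bonded to the ring oxygen. C2 bears one hydrogen and the arm: C9 with its two hydrogens, then O1 with H1. C4 bears two hydrogens, and one of them is H4.

Where do the hydrogens of the new molecule come from? O1-H1 breaks, C4-H4 breaks, and H1-H4 forms, which gives a hydrogen molecule. And the arm? C9-C2 breaks and O1-C9 rises to a double bond, which gives formaldehyde. What is new in the remaining ring? C2-C4 rises to a double bond, and C2 and C4 now bear one hydrogen each. One molecule has become three. At the saddle point, the reacting atoms form a ring of six atoms: O1, H1, H4, C4, C2 and C9.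

In this class one molecule passes through the saddle point; its barriers here are measured from the minimum at the reactant end of the path, at B3LYP-D3(BJ)/def2-SVP, on that level's own geometries and harmonic frequencies, the gas ideal at 1 atm, 298.15 K. To reach a free energy of activation the electronic barrier is corrected for zero-point energy, for thermal enthalpy and, through minus the temperature times its change, for entropy. -7.0 kcal/mol: that is the correction of this step, whose barrier is 81.2 kcal/mol in electronic energy and 74.2 kcal/mol in free energy. 41 steps counted for the class: a median correction of -7.5 kcal/mol, four in five between -8.7 kcal/mol and -5.5 kcal/mol; this step's correction lies inside that range. An estimate for a further step of the class: its electronic barrier with 7.5 kcal/mol taken off, give or take 2.0 kcal/mol; at least four counted steps in five bear that out. 81.2 kcal/mol less 7.5 kcal/mol leaves 73.7 kcal/mol; computed: 74.2 kcal/mol; the gap, 0.5 kcal/mol, lies inside the margin. With the geometries unchanged, a better level, ωB97M-V/def2-TZVP, gives this step an electronic barrier of 90.7 kcal/mol.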